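Let's begin with what you can read off the drawing: `O=[C:1]=[C:9](F)F.CC[C:3]#[C:8]CC#N>>CC[C:3]1=[C:8](CC#N)[C:1](=O)[C:9]1(F)F`. The triple bond between C3 and C8 carries an ethyl group on C3 and a cyanomethyl group on C8. Now swap that one group for a cyclobutyl ring on C8: `O=[C:1]=[C:9](F)F.CC[C:3]#[C:8]C1CCC1>>CC[C:3]1=[C:8](C2CCC2)[C:1](=O)[C:9]1(F)F`. C3 keeps its ethyl group in both members, and the partner `O=C=C(F)F` stays the same.

Where has the change been made? On a reacting atom, as you can see: C1-C8 forms in this step, and so does C9-C3. That leaves you with some open questions. What does the swap do to the barrier? Which new bond has come further in each member? How does the charge look on the two carbons of the triple bond? And where does the step end?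

Take the barrier, and here is the convention for the energies: the setting, unless another is named: electronic energy, ωB97M-V/def2-TZVP//B3LYP-D3(BJ)/def2-SVP, the gas phase, with a barrier measured from the complex of the two partners. From the cyclobutyl member to the cyanomethyl member the barrier in electronic energy above the complex of the two partners at ωB97M-V/def2-TZVP//B3LYP-D3(BJ)/def2-SVP in the gas phase goes up by 2.7 kcal/mol, from 5.6 kcal/mol to 8.3 kcal/mol.

Now go to the transition states. For what comes next, the bond orders are of Wiberg's kind, in the IAO basis and the charges are IAO charges, at B3LYP-D3(BJ)/def2-SVP. How far along is the path at this point? The transition state is early in both members.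

Start with C1-C8, the new bond at the atom that bears the group you changed. How does it stand against C9-C3? C1-C8 is further along than C9-C3 at the transition state of the cyanomethyl member, and at the transition state of the cyclobutyl member, C9-C3 is less advanced than C1-C8.

What about C8 itself? The cyanomethyl member has a charge of -0.03 e on C8 at the transition state of the cyanomethyl member, and the cyclobutyl member has a charge of -0.01 e on C8 at the transition state of the cyclobutyl member. Then look across the triple bond to C3: the charge on C3 at the transition state of the cyanomethyl member, 0.08 e, is more positive than that at the transition state of the cyclobutyl member, 0.05 e.

And the other end of the forming ring, C9 and C1? The two members are about the same in the mean share of their change in bond order that the two forming bonds have made, the charge on C9, the charge on C1 and the synchronicity, all at the transition state.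

Where does the step end? The reaction energy in electronic energy between the minima at the two ends of the path at ωB97M-V/def2-TZVP//B3LYP-D3(BJ)/def2-SVP in the gas phase for the cyclobutyl member, -70.9 kcal/mol, is higher than that for the cyanomethyl member, -72.6 kcal/mol.

Last, go back to the barriers and read them from the geometry calculation. The cyclobutyl member shows a barrier of 4.3 kcal/mol in electronic energy above the complex of the two partners at B3LYP-D3(BJ)/def2-SVP in the gas phase for the cyclobutyl member. The cyanomethyl member has a barrier of 6.0 kcal/mol in electronic energy above the complex of the two partners at B3LYP-D3(BJ)/def2-SVP in the gas phase for the cyanomethyl member.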